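Which groups sit on the reacting atoms? In `C/[N+:5]([O-:9])=[CH:1]/c1ccc(Cl)cc1`, C1 carries one hydrogen and a para-chlorophenyl ring, and a double bond joins it to N5. N5 bears a methyl group and a formal positive charge, and O9 on N5 bears a formal negative charge. In `C[C:8]#[C:3]C=O`, a triple bond joins C3 and C8. The aldehyde group stands on C3 and a methyl group on C8.

What do these two molecules do to each other? The step as drawn is `C/[N+:5]([O-:9])=[CH:1]/c1ccc(Cl)cc1.C[C:8]#[C:3]C=O>>C[N:5]1[O:9][C:8](C)=[C:3](C=O)[C@@H:1]1c1ccc(Cl)cc1`. As drawn, from left to right, this step is a 1,3-dipolar cycloaddition of a nitrone to an alkyne. Two bonds form, C1-C3 and O9-C8. C1-N5 drops to a single bond, and a double bond remains between C3 and C8. The product carries a ring of five atoms.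

How high should the climb be? The forecaster reasoned that the aldehyde group would lower the alkyne orbitals and improve their match with the nitrone. It reasoned that the aryl ring on C1 would spread out the dipole and raise the barrier a little. The forecaster expected further cost from lost conjugation between that ring and the nitrone and from bending the linear alkyne.

How should the energy of the step compare between its two ends? The forecaster reasoned that the step should run strongly downhill, since it trades a triple bond and a carbon-nitrogen double bond for two new single bonds and a carbon-carbon double bond. It reasoned that weak alkyne pi bonds and a new double bond conjugated with the aldehyde should add to that release.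

So what does the climb come to? What follows is electronic energy at ωB97M-V/def2-TZVP on geometries from B3LYP-D3(BJ)/def2-SVP in the gas phase, with each barrier counted from the separated molecules, wherever nothing else is named. The calculation arrives at a 9.7 kcal/mol barrier at ωB97M-V/def2-TZVP//B3LYP-D3(BJ)/def2-SVP in the gas phase, in electronic energy, above the separated molecules. The blind forecast of 15.0 kcal/mol for the barrier in electronic energy above the separated molecules at ωB97M-V/def2-TZVP//B3LYP-D3(BJ)/def2-SVP in the gas phase was 5.3 kcal/mol too high.

Does the count have to begin with the molecules apart? The two partners also form a complex, and that minimum is a starting point of its own. Counted from there, the saddle point stands at a 19.2 kcal/mol barrier at ωB97M-V/def2-TZVP//B3LYP-D3(BJ)/def2-SVP in the gas phase, in electronic energy, above the complex of the two partners. A second reading of the distance between the two zeros comes from the level of the geometries. Counted from the complex of the two partners the barrier in electronic energy at B3LYP-D3(BJ)/def2-SVP in the gas phase is 13.0 kcal/mol higher than counted from the separated molecules. The depth of the complex is no sharp number here: in a double-zeta basis close partners borrow each other's basis functions, and that lowers both the complex and the transition state by a few kcal/mol against the separated molecules.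

How much hangs on the method? Keep the structures fixed and change only the way their energies are evaluated. The barrier in electronic energy above the separated molecules in the gas phase, always with the saddle point and the minima on both sides as optimised at B3LYP-D3(BJ)/def2-SVP, comes to 6.4 kcal/mol at B3LYP-D3(BJ)/def2-SVP, 5.7 kcal/mol at B3LYP-D3(BJ)/6-31G(d), 10.6 kcal/mol at B3LYP-D3(BJ)/def2-TZVP, 10.8 kcal/mol at ωB97X-D/6-311+G(d,p) and 9.7 kcal/mol at ωB97M-V/def2-TZVP. Level by level, set against B3LYP-D3(BJ)/def2-SVP, B3LYP-D3(BJ)/6-31G(d)//B3LYP-D3(BJ)/def2-SVP moves the barrier, counted from the separated molecules, by 0.7 kcal/mol: the two values count as about the same; both barriers are in electronic energy in the gas phase. Next, set against B3LYP-D3(BJ)/def2-SVP, B3LYP-D3(BJ)/def2-TZVP//B3LYP-D3(BJ)/def2-SVP raises the barrier, counted from the separated molecules, by 4.2 kcal/mol; both barriers are in electronic energy in the gas phase. Then, set against B3LYP-D3(BJ)/def2-SVP, ωB97X-D/6-311+G(d,p)//B3LYP-D3(BJ)/def2-SVP raises the barrier, counted from the separated molecules, by 4.4 kcal/mol; both barriers are in electronic energy in the gas phase.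

What does a surrounding continuum do to the climb? Going from the gas phase to a conductor-like polarizable continuum model of acetonitrile at B3LYP-D3(BJ)/def2-SVP, in electronic energy, raises the barrier, counted from the separated molecules, by 3.1 kcal/mol, and going from the gas phase to the SMD (solvation model based on density) continuum model of acetonitrile at B3LYP-D3(BJ)/def2-SVP, in electronic energy, raises the barrier, counted from the separated molecules, by 3.3 kcal/mol. Turning to the other medium, going from the gas phase to a conductor-like polarizable continuum model of toluene at B3LYP-D3(BJ)/def2-SVP, in electronic energy, raises the barrier, counted from the separated molecules, by 1.6 kcal/mol, and going from the gas phase to the SMD (solvation model based on density) continuum model of toluene at B3LYP-D3(BJ)/def2-SVP, in electronic energy, raises the barrier, counted from the separated molecules, by 2.5 kcal/mol.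

Where does the step lead? The path ends with a -46.5 kcal/mol reaction energy at ωB97M-V/def2-TZVP//B3LYP-D3(BJ)/def2-SVP in the gas phase, in electronic energy, between the minima at the two ends of the path. The geometry's own level gives a -40.5 kcal/mol reaction energy at B3LYP-D3(BJ)/def2-SVP in the gas phase, in electronic energy, between the minima at the two ends of the path. The separated molecules show a -56.0 kcal/mol reaction energy at ωB97M-V/def2-TZVP//B3LYP-D3(BJ)/def2-SVP in the gas phase, in electronic energy, between the separate, relaxed molecules of the two sides. The blind forecast of -46.0 kcal/mol for the reaction energy in electronic energy between the separate, relaxed molecules of the two sides at ωB97M-V/def2-TZVP//B3LYP-D3(BJ)/def2-SVP in the gas phase was 10.0 kcal/mol too high.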